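I begin with the bonds to be made and broken in `C/[N:9]=[CH:3]/C.N/[CH:5]=[CH:7]\O>>C[N:9]1[C@@H:5](N)[C@@H:7](O)[C@H:3]1C`. C3-C7 forms. N9-C5 forms. C7-C5 drops to a single bond. C3-N9 drops to a single bond. Now I check what sits on each atom. In the molecule that holds N9, C3 carries a methyl group and N9 carries another. In the other molecule, C5 carries the amino group and C7 carries the hydroxyl group. The new bonds join C3 to C7 and N9 to C5, so the amino carbon ends up bonded to nitrogen and the hydroxyl carbon ends up bonded to C3. The product holds a four-membered ring of N9, C5, C7 and C3. The reacting atoms at the saddle point form a ring of four atoms.

Now I fix the geometry. The saddle point and the minima on both sides were optimised at B3LYP-D3(BJ)/def2-SVP in the gas phase. Every other level I meet here is a single point on those structures. I have two questions. How high does the saddle point stand above the two separated molecules? How far does that number differ from level to level?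

Unless something else is named, an energy here is an electronic energy at B3LYP-D3(BJ)/def2-SVP in the gas phase, and a barrier is counted from the separated molecules. The calculation gives a barrier in electronic energy above the separated molecules at B3LYP-D3(BJ)/def2-SVP in the gas phase that comes to 52.9 kcal/mol. That is my reference. I move on to the level that shares its basis set with the reference. Here I get a barrier in electronic energy above the separated molecules at B3LYP/def2-SVP//B3LYP-D3(BJ)/def2-SVP in the gas phase that comes to 59.7 kcal/mol. Going from B3LYP-D3(BJ)/def2-SVP to B3LYP/def2-SVP//B3LYP-D3(BJ)/def2-SVP, in electronic energy in the gas phase, raises the barrier, counted from the separated molecules, by 6.8 kcal/mol. I note that and go on. The remaining two levels share one basis set, so I take them as a pair. The first single point of the pair brings a barrier in electronic energy above the separated molecules at M06-2X/def2-TZVP//B3LYP-D3(BJ)/def2-SVP in the gas phase that comes to 56.1 kcal/mol. Going from B3LYP-D3(BJ)/def2-SVP to M06-2X/def2-TZVP//B3LYP-D3(BJ)/def2-SVP, in electronic energy in the gas phase, raises the barrier, counted from the separated molecules, by 3.2 kcal/mol. The second single point of the pair yields a barrier in electronic energy above the separated molecules at ωB97M-V/def2-TZVP//B3LYP-D3(BJ)/def2-SVP in the gas phase that comes to 55.4 kcal/mol. Going from B3LYP-D3(BJ)/def2-SVP to ωB97M-V/def2-TZVP//B3LYP-D3(BJ)/def2-SVP, in electronic energy in the gas phase, raises the barrier, counted from the separated molecules, by 2.5 kcal/mol.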